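Question: for the step `C/[N:5]=[C:9](\N)[N:8](N)[CH2:4]O>>C[N:5](/[C:9](N)=[N:8]/N)[CH2:4]O`, how high is the barrier, how long are the two changing bonds at the saddle point, and where does the transition state lie between the two sides?

On seeing the structures, the forecaster thought of an internal transfer of the hydroxymethyl carbon from one nitrogen to the other. The drawn structures give the frame for that. In the reactant `C/[N:5]=[C:9](\N)[N:8](N)[CH2:4]O` the carbon C4 bears the hydroxyl group and is bonded to N8, which also carries an amino group. N5 carries the methyl group and is drawn with a double bond to C9. In the product `C[N:5](/[C:9](N)=[N:8]/N)[CH2:4]O` C4 is bonded to N5, and the double bond is drawn between C9 and N8. Between the two pictures C4-N8 breaks and C4-N5 forms. N5-C9 drops to a single bond, and C9-N8 rises to a double bond. The reacting atoms C4, N5, C9 and N8 make a ring of four atoms at the saddle point.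

The forecaster reasoned that a saturated carbon shifting within so small a ring would be strongly disfavoured. It reasoned that the angles in the ring would be compressed and that the carbon would take a flattened arrangement with two long, weak partial bonds. The forecaster thought that the hydroxyl oxygen and the nitrogen lone pairs would give some relief, but it expected the geometric cost to outweigh them. A high barrier was therefore expected. The forecaster argued that the two sides are close relatives, so the energy change should be close to nothing. From this the forecaster concluded that the transition state would be central. Both changing bonds should then be stretched to almost equal lengths, and the forming bond was expected to be a little the longer of the two.

Now the calculation, geometry before energy. The saddle point shows C4-N8 at 2.20 Å and C4-N5 at 2.34 Å at the transition state. For what follows, by bond order is meant the Wiberg bond order in the IAO basis, by charge the IAO charge, at B3LYP-D3(BJ)/def2-SVP on the data set's geometries. The calculation gives C4-N8 with a bond order of 0.37 at the transition state and C4-N5 with a bond order of 0.27. On how far each has come: C4-N8 has made 64% of its change in bond order, and C4-N5 has made 27% of its change in bond order. At the transition state, C4-N8 is further along than C4-N5. For the pair, the two forming and breaking bonds have made 45% of their change in bond order on average at the transition state. The other two ring bonds appear as N5-C9 with a bond order of 1.50 and C9-N8 with a bond order of 1.26. The charges on the bridging carbon and its two nitrogens come out as 0.07 e on C4, -0.39 e on N5 and -0.37 e on N8.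

The remaining question is the height of the saddle point. On the convention: barriers are counted from the reactant as the data set optimised it on its own; unless something else is named they are given in electronic energy, in the gas phase, at B3LYP-D3/TZVP. The energies are the RGD1 data set's own, at B3LYP-D3/TZVP; the set assigned the saddle point to this reaction with a trained classifier and reports no path followed from it at a DFT level; bond orders and charges are ours, at B3LYP-D3(BJ)/def2-SVP on the data set's geometries. The data set lists this step in the opposite direction: the side told here as the reactant is the one that it lists as the product, and the barrier told here is counted from the data set's own energies of the saddle point and of that side. The calculation gives a 61.8 kcal/mol barrier in electronic energy at B3LYP-D3/TZVP in the gas phase (above the reactant as the data set optimised it on its own). Between the two sides it gives a -1.0 kcal/mol reaction energy in electronic energy at B3LYP-D3/TZVP in the gas phase (between the molecules of the two sides, each as the data set optimised it on its own). For the way back it gives a reverse barrier of 62.8 kcal/mol in electronic energy at B3LYP-D3/TZVP in the gas phase (above the product as the data set optimised it on its own).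

The verdicts come item by item. On the barrier: the blind forecast of 42.0 kcal/mol for the barrier in electronic energy at B3LYP-D3/TZVP in the gas phase (above the reactant as the data set optimised it on its own) was 19.8 kcal/mol too low. On the breaking bond: the blind forecast of 2.02 Å for C4-N8 at the transition state was 0.18 Å too short. On the forming bond: the forecast of 2.08 Å for C4-N5 was 0.26 Å too short. On the position of the saddle point: the blind forecast that the transition state would be central holds: this is a central transition state.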